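What sits on the atoms that react? In `COC(=O)C[c:2]1[n:3][n:5][cH:8][n:4][n:6]1` the ring carbon C2 carries the methylene of the ester side chain, and the ring carbon C8 carries a hydrogen. In `C[C:11]#[CH:7]` the alkyne carbon C11 carries a methyl group, and C7 carries a hydrogen. The whole step is drawn as `COC(=O)C[c:2]1[n:3][n:5][cH:8][n:4][n:6]1.C[C:11]#[CH:7]>>COC(=O)C[C@:2]12[N:3]=[N:5][C@H:8]([N:4]=[N:6]1)[CH:7]=[C:11]2C`. C2-C11 and C8-C7 are the two bonds that form. The second member is the same reaction with a hydrogen on C11 in place of the methyl group. The one change sits directly on an atom that gains a bond.

The forecaster reasoned that the methyl group would donate electron density into the alkyne and shrink the orbital gap to the nitrogen-rich ring. It also expected the methyl group to approach the side chain on C2, and it judged that this would eat into the electronic advantage. The forecaster concluded that the electronic effect should outweigh that approach. The forecaster thought the methyl member would have the lower barrier, and it guessed a size for the gap.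

Unless something else is named, barriers are counted from the separated molecules and given in electronic energy, in the gas phase, at ωB97M-V/def2-TZVP//B3LYP-D3(BJ)/def2-SVP. The blind forecast that the methyl member would have the lower barrier does not hold: the barrier in electronic energy above the separated molecules at ωB97M-V/def2-TZVP//B3LYP-D3(BJ)/def2-SVP in the gas phase for the methyl member, 19.0 kcal/mol, is higher than that for the hydrogen member, 16.3 kcal/mol. How wide is the difference between the two? The barrier in electronic energy above the separated molecules at ωB97M-V/def2-TZVP//B3LYP-D3(BJ)/def2-SVP in the gas phase of the methyl member lies 2.7 kcal/mol above that of the hydrogen member. The blind forecast of 1.5 kcal/mol for the gap by which the methyl member would lie below the other, both barriers taken in electronic energy above the separated molecules at ωB97M-V/def2-TZVP//B3LYP-D3(BJ)/def2-SVP in the gas phase, came out 4.2 kcal/mol too large.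

That leaves the transition states to inspect. Bond orders are Wiberg bond orders in the IAO basis and charges are IAO charges, at B3LYP-D3(BJ)/def2-SVP. Where on the path do they lie? The transition state is early in both members. The methyl group sits on C11. The bonds to ask about are C2-C11 and its partner C8-C7: how evenly do they change? The synchronicity at the transition state of the hydrogen member, 0.94, is larger than that at the transition state of the methyl member, 0.76. At the transition state of the hydrogen member, C8-C7 and C2-C11 are about equally far along.

What has to be known next is the charge on the two alkyne carbons, starting with the one that bears the change. The charge on C11 at the transition state of the methyl member, 0.04 e, is more positive than that at the transition state of the hydrogen member, -0.15 e. On the other alkyne carbon, the charge on C7 at the transition state of the hydrogen member, -0.17 e, is more positive than that at the transition state of the methyl member, -0.21 e. And on the ring side? The two members are about the same in the mean share of their change in bond order that the two forming bonds have made, the charge on C2 and the charge on C8, all at the transition state.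

Where does the step end? The reaction energy in electronic energy between the separate, relaxed molecules of the two sides at ωB97M-V/def2-TZVP//B3LYP-D3(BJ)/def2-SVP in the gas phase for the hydrogen member, -41.5 kcal/mol, is lower than that for the methyl member, -39.2 kcal/mol. One check remains: does the comparison of barriers depend on the method used? The barrier in electronic energy above the separated molecules at B3LYP-D3(BJ)/def2-SVP in the gas phase for the hydrogen member, 11.1 kcal/mol, is lower than that for the methyl member, 13.1 kcal/mol.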